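`CCC[C:4](CCC)=[C:9]=O.C[C:7]#[CH:3]`

Two propyl groups sit on C4 of the ketene `CCC[C:4](CCC)=[C:9]=O`, and C4 is double-bonded to C9, which in turn is double-bonded to the oxygen. The partner is propyne, `C[C:7]#[CH:3]`, with a methyl group on C7, one hydrogen on C3 and a triple bond joining C7 to C3. The drawn product is `CCC[C:4]1(CCC)[C:9](=O)[C:7](C)=[CH:3]1`. The step drawn here, read from left to right, is a [2+2] cycloaddition of a ketene with an alkyne to a cyclobutenone. The ketene and the alkyne are two separate open-chain molecules, and the product is a single molecule with a four-membered ring. Two bonds are new on the product side. C4-C3 forms between the carbon with the propyl groups and the carbon with the hydrogen. C9-C7 forms between the carbon with the oxygen and the carbon with the methyl group. As drawn, no pair of atoms comes apart: C4-C9 drops to a single bond, and C7-C3 drops to a double bond. C4 now has four carbon neighbours: the two propyl chains, C3 and C9. C9 is the carbonyl carbon of the ring, and the double bond of the ring carries the methyl group at C7. By reaction energy is meant the difference between the separate, relaxed molecules of the two sides; one set of geometries, optimised at B3LYP-D3(BJ)/def2-SVP, serves both levels; electronic energies in the gas phase are used throughout. This step's reaction energy reads -43.7 kcal/mol at B3LYP-D3(BJ)/def2-SVP and -36.7 kcal/mol at B3LYP-D3(BJ)/def2-TZVP: the reaction energy shifts by +7.0 kcal/mol. Over 76 counted steps of this class, the shift has a median of +7.1 kcal/mol, eight of ten from +5.9 kcal/mol to +8.0 kcal/mol; this step, one of those counted, lies inside that span. On a further step of the class, the reaction energy at B3LYP-D3(BJ)/def2-TZVP is estimated as the one at B3LYP-D3(BJ)/def2-SVP plus 7.1 kcal/mol, allowing 1.2 kcal/mol, that span's farthest reach from its median; the margin tells how well the one level can stand in for the other in this class, not how accurate either is. For this step the rule yields -43.7 kcal/mol plus 7.1 kcal/mol, that is -36.6 kcal/mol; the calculation at B3LYP-D3(BJ)/def2-TZVP has -36.7 kcal/mol, 0.1 kcal/mol away, inside the margin.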